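In `COC(=O)C[C:2]#[N+:3][S-:8].C1C[C:4](=[O:7])CCO1>>COC(=O)C[C:2]1=[N:3][S:8][C:4]2(CCOCC2)[O:7]1`, how far have the two new bonds come at the saddle point, and what does reaching it cost? As drawn, from left to right, this step is a 1,3-dipolar cycloaddition of a nitrile sulfide to a carbonyl group. Partner A is `COC(=O)C[C:2]#[N+:3][S-:8]`, which bears C2, N3 and S8, and partner B is `[O:7]=[C:4]1CCOCC1`, which bears C4 and O7.

The reacting ends of partner A are C2, which carries a methylene group bearing the ester group, and S8, which holds the formal negative charge beside the positive N3. Partner B is a six-membered ring with one ring oxygen and a ketone carbonyl group, C4 and O7. C4 is flanked by two ring methylene groups, and the ring oxygen stands two carbons away from it on each side. Two bonds have to form: C2-O7 and S8-C4. O7-C4 drops to a single bond, and C2-N3, drawn triple in partner A, is drawn double in the product. The product holds a five-membered ring that shares one carbon with the six-membered ring.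

What does the saddle point look like, and how far along the path does it lie? The optimised structure has a single imaginary frequency of 360i cm-1. Its forming bonds stand at 1.96 Å for C2-O7 and 2.61 Å for S8-C4 at the transition state, against C2-O7 at 1.36 Å at the product end of the path and S8-C4 at 1.87 Å. Bond orders are Wiberg bond orders in the IAO basis and charges are IAO charges, at B3LYP-D3(BJ)/def2-SVP. The bond order of C2-O7 at the transition state, 0.30, and that of S8-C4, 0.32, are about the same. Among the bonds present from the start, the structure has C2-N3 with a bond order of 2.25 at the transition state and O7-C4 with a bond order of 1.51. The two forming bonds have made 32% of their change in bond order on average. The calculation also assigns a synchronicity of 0.90 at the transition state. The saddle point is early, and the path has a single stage.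

Which way does charge move between the partners? Partner A has given up 0.08 e of charge at the transition state, and partner B has taken up 0.08 e of charge at the transition state. Among the frontier orbitals, the gap from the HOMO of partner A to the LUMO of partner B at B3LYP-D3(BJ)/def2-SVP, 5.1 eV, is smaller than the gap from the HOMO of partner B to the LUMO of partner A at B3LYP-D3(BJ)/def2-SVP, 6.3 eV.

The energies come next. What follows is electronic energy at ωB97M-V/def2-TZVP on geometries from B3LYP-D3(BJ)/def2-SVP in the gas phase, with each barrier counted from the complex of the two partners, wherever nothing else is named. What does it cost to bend each partner into shape? The electronic distortion energy of partner A at B3LYP-D3(BJ)/def2-SVP in the gas phase, 19.7 kcal/mol, is larger than that of partner B, 8.2 kcal/mol. The calculation finds an electronic interaction energy of -26.5 kcal/mol between the two distorted partners at the transition state at B3LYP-D3(BJ)/def2-SVP in the gas phase.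

How high is the saddle point? The step has a barrier that comes to 15.6 kcal/mol above the complex of the two partners, in electronic energy at ωB97M-V/def2-TZVP//B3LYP-D3(BJ)/def2-SVP in the gas phase. And where does the step end? It closes with a reaction energy that comes to -33.1 kcal/mol between the minima at the two ends of the path, in electronic energy at ωB97M-V/def2-TZVP//B3LYP-D3(BJ)/def2-SVP in the gas phase.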